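What sits on and next to the reacting atoms can be read off the structures of the step as drawn, `O=c1o[cH:6][cH:4][c:7](-c2ccccc2)[cH:5]1.C[C:3]#[CH:8]>>C[C:3]1=[CH:8][C@H:6]2OC(=O)[C@@H:5]1[C:7](c1ccccc1)=[CH:4]2`. The ring partner is `O=c1o[cH:6][cH:4][c:7](-c2ccccc2)[cH:5]1`, the alkyne is `C[C:3]#[CH:8]` and the product is `C[C:3]1=[CH:8][C@H:6]2OC(=O)[C@@H:5]1[C:7](c1ccccc1)=[CH:4]2`. The step drawn here, read from left to right, is a Diels-Alder reaction of a 2-pyrone with an alkyne. In the pyrone the four reacting carbon atoms run in a chain, C5, C7, C4, C6, and the other two ring positions are taken by the carbonyl carbon and the ring oxygen. C5 bears a hydrogen and is bonded to the carbonyl carbon of the ring ester. C6 bears a hydrogen and is bonded to the ring oxygen. C7 bears the phenyl group, and C4, between C7 and C6, bears a hydrogen. The two ends of the alkyne differ: C3 bears the methyl group, and C8 bears a hydrogen.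

The two ends of the chain take up the alkyne. The new bond C5-C3 forms between the ring carbon next to the carbonyl group and the alkyne carbon with the methyl group. The new bond C6-C8 forms between the ring carbon next to the ring oxygen and the alkyne carbon with the hydrogen. No bond is broken outright in this step. Within the chain, C5-C7 drops to a single bond and C4-C6 drops to a single bond, while C7-C4 rises to a double bond. C3-C8, a triple bond in the alkyne, drops to a double bond.

In the product, C5 is bonded to a hydrogen, the carbonyl carbon, C7 with its phenyl group and C3 with its methyl group. C6 is bonded to a hydrogen, the ring oxygen, C4 and C8. The carbon atoms C5, C3, C8, C6, C4 and C7 make up a new six-membered ring. C5 and C6 are bridgeheads of a bicyclic skeleton, and both are drawn as stereocentres. Three bridges of two atoms each span them: C3 and C8, C7 and C4, and the carbonyl carbon with the ring oxygen. The ester group stands as one of these bridges.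

Energies are electronic, at B3LYP-D3(BJ)/def2-SVP in the gas phase, counted from the complex of the two partners; how far a bond has come means the share made of its change in Wiberg bond order between the path's two ends. This step's barrier is 25.4 kcal/mol and its reaction energy -31.5 kcal/mol. The saddle point in numbers: C5-C3 2.34 Å (bond order 0.28) and C6-C8 2.12 Å (bond order 0.39). There the two forming bonds have come 34% of their way on the mean; in its class, 157 steps computed alike, the median is 33% and eight of ten lie between 31% and 35%: this step lies at the upper edge of that span, within a point of its end. Of these steps the half with a reaction energy of -31.9 kcal/mol or under has its saddle points at a median of 32%, the other half at 34%: in this class the bonds have come less far at the saddle points of the more downhill steps; this step is of the less downhill half. Its class beside two others computed alike, in the order of their median reaction energies; each gives that median and the median of how far the bonds have come at the saddle points: a [4+2] cycloaddition of an alpha-oxoketene with an alkyne to a 4H-pyran-4-one, 244 steps: -58.4 kcal/mol, 24%; this step's class, 157 steps: -31.9 kcal/mol, 33%; a Diels-Alder reaction of an azine with an alkene, 221 steps: -6.9 kcal/mol, 42%. Within 2 points of the median of this step's class: there lie eight of ten or more of its steps, and so much a next step of the class has to allow for; less far the more downhill that next step is. At the more reliable ωB97M-V/def2-TZVP the median reaction energy for the Diels-Alder reaction of an azine with an alkene would be about -13 kcal/mol in place of -6.9 kcal/mol.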